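`C[C@@:3]1(C2CCCC2)[CH2:7][CH:8]=[N:6]1>>C/[C:3](C1CCCC1)=[N:6]\[CH:8]=[CH2:7]`

`CC(=O)O[C@:3]1(C)[CH2:7][CH:8]=[N:6]1>>CC(=O)O/[C:3](C)=[N:6]/[CH:8]=[CH2:7]`

The two reactions shown share their class: either one, taken from left to right as drawn, is a four-electron ring opening of a 1-azetine.

Same in both reactions, so noted once: the left-hand side is a four-membered ring and the right-hand side is an open chain. The ring is made of C3, C7, C8 and N6, and the chain runs C7, C8, N6, C3. On the left, C8 and N6 share the ring's double bond, C7 is a methylene, and C3 is a saturated ring carbon with a methyl group and one further group on it. C7-C3 breaks, and the right-hand side has no ring at the four labelled atoms. C8-N6 drops to a single bond. C7-C8 rises to a double bond, leaving a methylene end on the chain. N6-C3 rises to a double bond as well.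

Now the one change between the members: that further group on C3. In the cyclopentyl member it is a cyclopentyl ring, attached through one of its ring carbons. In the acetoxy member it is an acetoxy group, attached through its single-bonded oxygen. Either way it sits on C3, an atom whose bonds change, on both sides: on the left C3 is bonded to C7 and singly to N6, and on the right it has the double bond to N6.

The four reaction energies are computed at B3LYP-D3(BJ)/def2-SVP for the gas phase; reaction energies are ranked with their signs, the more negative being the lower, and not ranked at 1.0 kcal/mol or less apart; reactants and products keep the structures optimised at B3LYP-D3(BJ)/def2-SVP, where their harmonic frequencies are computed as well; one definition serves both members: right-hand side less left-hand side, taken between the reactant and the product, each at its lowest located minimum; in the free energies the temperature is 298.15 K and each molecule is an ideal gas at 1 atm. The reaction energies in electronic energy are -9.0 kcal/mol (the cyclopentyl member) and -10.4 kcal/mol (the acetoxy member); the two differ by 1.4 kcal/mol, with the acetoxy member the lower. Taken in free energy, the reaction energy is -11.5 kcal/mol in the cyclopentyl member's case and -13.3 kcal/mol in the acetoxy member's, so that the acetoxy member lies 1.8 kcal/mol lower. The acetoxy member's reaction energy less the cyclopentyl member's equals the energy of an exchange on paper, in which the acetoxy member's reaction runs forwards and the cyclopentyl member's backwards. On going from electronic energy to free energy the reaction energy of the cyclopentyl member shifts by -2.5 kcal/mol, the one of the acetoxy member by -2.9 kcal/mol; the difference was -1.4 kcal/mol and becomes -1.8 kcal/mol: a change of 0.4 kcal/mol. The count for this class covers 313 pairs built from 264 reactions: a pair's difference changes by a median of 0.4 kcal/mol, against 1.5 kcal/mol for a reaction energy alone, both as sizes; in eight pairs out of ten the change is 1.0 kcal/mol or less; ranking is possible in electronic energy for 232 pairs: in free energy the ranking comes out the same in 198, opposite in none, too close to call in 34; that count includes this pair. Given a further pair from this class, estimate the difference in free energy by the one in electronic energy; eight times out of ten the two lie within 1.0 kcal/mol; the ranking is kept in 198 of 232 ranked pairs; single reaction energies are shifted at least twice as much, 1.5 kcal/mol against 0.4 kcal/mol in the median; agreement between the two settings is counted; the accuracy of the harmonic treatment is a separate matter. In this pair the difference changes by 0.4 kcal/mol, within the rule's 1.0 kcal/mol; the ranking is the same both times: the acetoxy member lies lower in electronic energy and in free energy.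

How often such an estimate holds was counted on some computed cases of the class; for further cases it may hold less often.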